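Picture somebody who sees only the two drawn molecules, `C[N:3](C)C` and `C[CH:6]([CH3:5])[Br:1]`, and has to say what happens. The forecaster thought at once of a bimolecular elimination in a single step. You can read the bookkeeping off the structures yourself. The amine nitrogen N3 takes the hydrogen H5 from the methyl carbon C5. The bond N3-H5 forms, H5-C5 breaks, C6-Br1 breaks, and C5-C6 rises to a double bond. What leaves the scene is an ammonium ion, an alkene and bromide.

How high would the hill be? The forecaster reasoned that the amine should be a weak base and that a secondary bromide should be a middling substrate. It reasoned that a polar medium should steady the separating charges. From these thoughts the forecaster expected a barrier neither trivial nor prohibitive, counted from the encounter complex.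

And where would the proton sit? The forecaster pictured the hydrogen near the midpoint of its journey, and it guessed equal distances from H5 to C5 and from H5 to N3. The forecaster concluded that the transition state would be central.

Now to the calculation, and names come before anything else: partner A is `C[N:3](C)C`, which bears N3, and partner B is `C[CH:6]([CH3:5])[Br:1]`, which bears Br1, H5, C5 and C6. The saddle point has the anti shape, with an angle N3-H5-C5 of 174° at the transition state and an angle H5-C5-C6-Br1 of -173° at the transition state. What does the vibration there look like? The optimised structure has a single imaginary frequency of 594i cm-1.

Look at the proton next, beginning on the nitrogen side. The saddle point shows N3-H5 measuring 1.52 Å at the transition state, against N3-H5 measuring 1.04 Å at the product end of the path. On that distance, the blind forecast of 1.35 Å for N3-H5 at the transition state is 0.17 Å shorter than the calculated value. Then the carbon side of the same hydrogen. Here you find H5-C5 measuring 1.11 Å at the reactant end of the path and H5-C5 measuring 1.26 Å at the transition state. The forecast of 1.35 Å for H5-C5 is 0.09 Å longer than the calculated value and counts as a hit. The leaving group is the remaining bond to check, and the computed path has C6-Br1 measuring 2.03 Å at the reactant end of the path and C6-Br1 measuring 2.72 Å at the transition state.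

Lengths tell you where atoms are; how far has the bonding itself changed? A word on definitions is due here: the bond orders are of Wiberg's kind, in the IAO basis and the charges are IAO charges, at B3LYP-D3(BJ)/ma-def2-SVP (no p functions on hydrogen). For the three bonds in turn, N3-H5 has covered 34% of the way to its product bond order at the transition state, H5-C5 has covered 40% of the way to its product bond order, and C6-Br1 has covered 69% of the way to its product bond order. Between the two carbons the calculation finds a bond order of 1.36 for C5-C6. Bromine carries the clearest mark of this change in its charge, with Br1 with a charge of -0.19 e at the reactant end of the path and Br1 with a charge of -0.77 e at the transition state. If you want one figure for the whole saddle point, on average the three forming and breaking bonds stand at 48% of their change in bond order. As for the look of the transition state, the blind forecast that the transition state would be central holds: this is a central transition state.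

Only now do you need energies, and a convention goes with them: energies are given in electronic energy at ωB97M-V/def2-TZVP//B3LYP-D3(BJ)/ma-def2-SVP (no p functions on hydrogen) in a conductor-like polarizable continuum model of acetonitrile, unless something else is named, and a barrier is counted from the complex of the two partners; the geometries were optimised in that medium too. Which of the two molecules pays to reach the saddle-point shape? The answer is that the electronic distortion energy of partner A at B3LYP-D3(BJ)/ma-def2-SVP (no p functions on hydrogen) in a conductor-like polarizable continuum model of acetonitrile, 0.5 kcal/mol, is smaller than that of partner B, 24.0 kcal/mol. The step as a whole ends with a reaction energy in electronic energy between the minima at the two ends of the path at ωB97M-V/def2-TZVP//B3LYP-D3(BJ)/ma-def2-SVP (no p functions on hydrogen) in a conductor-like polarizable continuum model of acetonitrile that comes to -11.1 kcal/mol. How high, then, is the hill you were asked about at the start? The climb comes out as a barrier in electronic energy above the complex of the two partners at ωB97M-V/def2-TZVP//B3LYP-D3(BJ)/ma-def2-SVP (no p functions on hydrogen) in a conductor-like polarizable continuum model of acetonitrile that comes to 23.1 kcal/mol. Set against this number, the blind forecast of 24.0 kcal/mol for the barrier in electronic energy above the complex of the two partners at ωB97M-V/def2-TZVP//B3LYP-D3(BJ)/ma-def2-SVP (no p functions on hydrogen) in a conductor-like polarizable continuum model of acetonitrile lies 0.9 kcal/mol over the calculated value and counts as a hit.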